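`C[O:9]/[C:5](C)=N\[CH:7]=[CH2:4]`

A methoxy group and a methyl group sit on C5, and a vinyl group sits on the nitrogen next to it, in the reaction as drawn: `C[O:9]/[C:5](C)=N\[CH:7]=[CH2:4]>>C[O:9][CH2:4][CH:7]1N=[C:5]1C`. In this step, as in every member of its class, a carbon-carbon bond forms, a carbon-oxygen bond forms, a carbon-oxygen bond breaks and a carbon-carbon double bond becomes a single bond; the members are steps that start from one molecule, all from a public data set and recomputed here. For the class it counts which bonds change and which of them share an atom, nothing else in the molecule; no member has more than 10 non-hydrogen atoms.

The reactant, `[CH2:4]=[CH:7]/N=[C:5](/C)[O:9]C`, is an open chain. C5 is double-bonded to the nitrogen and holds the methoxy group through O9. The nitrogen is joined to C7 by a single bond, and C7 bears one hydrogen and a double bond to C4, the methylene end of the vinyl group. Two bonds form in this step: C5-C7 forms between the two carbons that flank the nitrogen, and C4-O9 forms at the methylene end. C5-O9 breaks, which detaches the methoxy oxygen from C5, and C7-C4 drops to a single bond. At the saddle point the reacting atoms C5, C7, C4 and O9 form a ring of four atoms. The product, `C[O:9][CH2:4][CH:7]1N=[C:5]1C`, holds a new three-membered ring of the nitrogen and two carbons. In it C5 bears the methyl group and the ring bonds, C7 bears a hydrogen and C4, and C4 bears O9.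

In this class one molecule passes through the saddle point; level, geometries and harmonic frequencies: B3LYP-D3(BJ)/def2-SVP, gas phase; both barriers count from the minimum at the reactant end of the path. Zero-point energy is what a molecule's vibrations keep at absolute zero; a barrier takes in its change from starting point to saddle point. The electronic barrier of this step, 95.6 kcal/mol, becomes 92.7 kcal/mol with zero-point energy: the correction amounts to -2.9 kcal/mol. 120 steps of the class are counted: their median correction is -2.5 kcal/mol, and four of five run from -3.4 kcal/mol to -1.7 kcal/mol; this step's correction lies inside that range. A margin of 0.9 kcal/mol around the electronic barrier less 2.5 kcal/mol took in at least four in five of these steps: keep it for a further step. Applied here the rule yields 93.1 kcal/mol, the calculation 92.7 kcal/mol; that leaves 0.4 kcal/mol, which is inside the margin.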